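Let us begin at the reactant end of the path, with the whole step written across the board: `C[C:3](=[S:2])[O:6][c:9]1ccc(Oc2ccccc2)cc1>>C[C:3]([S:2][c:9]1ccc(Oc2ccccc2)cc1)=[O:6]`. Take the left side atom by atom. C3 carries a methyl group, a double bond to S2 and a single bond to O6. O6 in turn is joined to C9, a carbon of a benzene ring, and that ring bears a phenoxy group on the carbon para to C9. S2 is bonded to C3 alone. Now the right side. C3 still carries the methyl group, but C9 is joined to S2, S2 is joined to C3, and O6 is bonded to C3 alone. The step drawn here, read from left to right, is a 1,3 shift of an aryl group from oxygen to sulfur in O-aryl thiono compounds.

Reading the two sides against each other, we can name what has to change. C9-S2 forms and C9-O6 breaks, so the ring carbon C9 trades one neighbour for the other. Around C3, O6-C3 rises to a double bond and C3-S2 drops to a single bond. The methyl group and the phenoxy group stand in the same places on both sides.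

Two conventions go on the board next. Unless something else is named, barriers are counted from the minimum at the reactant end of the path and given in electronic energy, in the gas phase, at B3LYP-D3(BJ)/def2-SVP. Charges are IAO charges and bond orders are Wiberg bond orders in the IAO basis.

Our attention goes to C9 and its two neighbours, S2 and O6, and at each stop we write down the distance and the bond order for both bonds. The point at 26% of the stretch of the path in which the bonds change has an electronic energy at B3LYP-D3(BJ)/def2-SVP in the gas phase of 33.5 kcal/mol above the minimum at the reactant end of the path, with 2.43 Å for C9-S2 (bond order 0.22), 1.65 Å for C9-O6 (0.74). Where does the transition state lie? The transition state comes at 49% of the stretch of the path in which the bonds change. The two forming and breaking bonds have made 54% of their change in bond order at the transition state, on average: by that measure (under 40% early, over 60% late) it is central; where it lies on the way, in per cent of the stretch, is another measure. How high does that saddle point stand on our board? The calculation finds a 42.5 kcal/mol barrier in electronic energy above the minimum at the reactant end of the path at B3LYP-D3(BJ)/def2-SVP in the gas phase, and right beside it we note a 44.5 kcal/mol barrier in electronic energy above the minimum at the reactant end of the path at ωB97M-V/def2-TZVP//B3LYP-D3(BJ)/def2-SVP in the gas phase. The path runs in one stage.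

Down the other slope we return to C9 and read C9-S2 and C9-O6 once more. The point at 77% of the stretch of the path in which the bonds change has an electronic energy at B3LYP-D3(BJ)/def2-SVP in the gas phase of 30.2 kcal/mol above the minimum at the reactant end of the path, with 2.12 Å for C9-S2 (bond order 0.86), 2.12 Å for C9-O6 (0.11). The point at 77% of that stretch is not the path's end: its energy stands 41.8 kcal/mol above the minimum at the product end of the path. The calculation gives a reaction energy that comes to -11.6 kcal/mol in electronic energy between the minima at the two ends of the path at B3LYP-D3(BJ)/def2-SVP in the gas phase.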